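`O=[C:8]1[O:4][CH2:7][CH:6]=[CH:3][C@H:1]1C(F)F>>O=[C:8]=[O:4].FC(F)/[CH:1]=[CH:3]\[CH:6]=[CH2:7]`

`O=[C:8]1[O:4][CH2:7][CH:6]=[CH:3][C@H:1]1c1ccncc1>>O=[C:8]=[O:4].c1cc(/[CH:1]=[CH:3]\[CH:6]=[CH2:7])ccn1`

The two reactions drawn here belong to one class: read from left to right, each is a retro-hetero-Diels-Alder loss of carbon dioxide from a 3,6-dihydro-2-pyranone to a diene.

Single change: the group on C1, difluoromethyl in the difluoromethyl member, a 4-pyridyl ring in the 4-pyridyl member. The 4-pyridyl ring is attached through its carbon opposite the nitrogen; the difluoromethyl carbon carries two fluorines and one hydrogen. Each reactant is a cyclic ester with a six-membered ring. Walking round it: carbonyl carbon C8, ring oxygen O4, methylene C7, then C6 and C3 joined by the ring's double bond, then C1, which carries one hydrogen and the varied group and closes back onto C8. Same bond changes in both members. C1-C8 breaks and C7-O4 breaks; no bond forms between atoms that start apart. C3-C6 drops to a single bond. C1-C3 rises to a double bond, C6-C7 rises to a double bond, and O4-C8 rises to a double bond. Note for later: the varied group sits directly on C1, an atom that loses a bond. Products: carbon dioxide, made of C8, O4 and the carbonyl oxygen, and a diene with the chain C1, C3, C6, C7, drawn cis across C1-C3, with the varied group still on C1.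

No structure is optimised anew for the other kind of energy: geometries and harmonic frequencies are those of B3LYP-D3(BJ)/def2-SVP; the level B3LYP-D3(BJ)/def2-SVP and the gas phase apply to every barrier here; the two barriers have the same kind of zero: the reactant at its lowest located minimum; two barriers that lie 1.0 kcal/mol or less apart count as too close to call; for the free energies every molecule counts as an ideal gas at 1 atm and 298.15 K.

In electronic energy, the difluoromethyl member has a barrier of 47.8 kcal/mol and the 4-pyridyl member one of 41.1 kcal/mol: the two lie 6.7 kcal/mol apart, and the 4-pyridyl member has the lower barrier.

The difluoromethyl member comes to a barrier of 45.6 kcal/mol in free energy, the 4-pyridyl member to one of 39.2 kcal/mol: the two lie 6.4 kcal/mol apart, and the 4-pyridyl member has the lower barrier.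

From electronic energy to free energy the difluoromethyl member's barrier moves by -2.2 kcal/mol and the 4-pyridyl member's by -1.9 kcal/mol: the gap (the 4-pyridyl member's barrier less the difluoromethyl member's) goes from -6.7 kcal/mol to -6.4 kcal/mol and so moves by 0.3 kcal/mol.

Among 387 counted pairs that 306 reactions of the class form, barriers move by 2.1 kcal/mol in the median, gaps by 0.5 kcal/mol, each taken without its sign; in eight of ten pairs the gap moves by 1.1 kcal/mol at most; where the gap is called in electronic energy, in 267 pairs, the order holds in free energy in 242, turns in 1 and is too close to call in 24; this pair is one of those counted.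

For a further pair of this class, the gap in free energy is estimated as the gap in electronic energy, plus or minus 1.1 kcal/mol in eight cases of ten; a barrier by itself moves by 2.1 kcal/mol in the median, at least twice as far as a gap (0.5 kcal/mol); how true the harmonic treatment is lies outside these numbers.

With 0.3 kcal/mol, the move of this pair's gap lies within the allowance of 1.1 kcal/mol; the order of the two holds, with the 4-pyridyl member the lower in electronic energy as in free energy.

How often such an estimate holds was counted on some computed cases of the class; for further cases it may hold less often.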